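Two bonds are at stake in `FC(F)(F)[C@H:5]([CH:8]=[CH2:7])[C@H:3](c1ccccc1)[CH:6]=[CH2:1]>>FC(F)(F)/[CH:5]=[CH:8]\[CH2:7][CH2:1]/[CH:6]=[CH:3]/c1ccccc1`: C5-C3 has to break and C7-C1 has to form. C5 carries the trifluoromethyl group and is joined to C8, which is doubly bonded to the methylene end C7. C3 carries the phenyl ring and is joined to C6, which is doubly bonded to the methylene end C1. The six atoms C1, C6, C3, C5, C8 and C7 thus make an open chain in the reactant, and the new bond C7-C1 joins its two ends. Along that chain, C7-C8 drops to a single bond and C6-C1 drops to a single bond; C8-C5 rises to a double bond and C3-C6 rises to a double bond. In the product, C5 and C3 are alkene carbons, still bearing the trifluoromethyl group and the phenyl ring, with the methylene pair C7 and C1 in the middle of the new chain. The step drawn here, read from left to right, is a Cope rearrangement. At the transition state the reacting atoms form a ring of six atoms, and they lie roughly as in the boat form of cyclohexane.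

Which number is meant when a single saddle point is called the barrier? How high is it under one stated convention, and how far does it move when the same geometries are taken to other levels? For what follows, unless something else is named, barriers are counted from the reactant at its lowest located minimum and given in electronic energy, in the gas phase, at ωB97M-V/def2-TZVP//B3LYP-D3(BJ)/def2-SVP. This step faces a 42.3 kcal/mol barrier at ωB97M-V/def2-TZVP//B3LYP-D3(BJ)/def2-SVP in the gas phase, in electronic energy, above the reactant at its lowest located minimum.

The geometries can stay as they are while the method for the energy changes. With the saddle point and the minima on both sides kept as optimised at B3LYP-D3(BJ)/def2-SVP, the barrier in electronic energy above the reactant at its lowest located minimum in the gas phase comes to 31.4 kcal/mol at B3LYP-D3(BJ)/def2-SVP, 30.7 kcal/mol at B3LYP-D3(BJ)/6-31G(d), 38.8 kcal/mol at M06-2X/6-31G(d), 41.9 kcal/mol at ωB97X-D/def2-SVP and 42.3 kcal/mol at ωB97M-V/def2-TZVP. Each value can then be read against the level that produced the geometries. For the second entry of that series, with B3LYP-D3(BJ)/def2-SVP as the reference, B3LYP-D3(BJ)/6-31G(d)//B3LYP-D3(BJ)/def2-SVP moves the barrier, counted from the reactant at its lowest located minimum, by no more than 0.7 kcal/mol, in electronic energy in the gas phase: the two values count as about the same. For the third, with B3LYP-D3(BJ)/def2-SVP as the reference, M06-2X/6-31G(d)//B3LYP-D3(BJ)/def2-SVP gives a barrier, counted from the reactant at its lowest located minimum, that is 7.4 kcal/mol higher, in electronic energy in the gas phase. For the fourth, with B3LYP-D3(BJ)/def2-SVP as the reference, ωB97X-D/def2-SVP//B3LYP-D3(BJ)/def2-SVP gives a barrier, counted from the reactant at its lowest located minimum, that is 10.5 kcal/mol higher, in electronic energy in the gas phase.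

Where does the step lead? Both ends of the path are minima, and the gap between them can be read at the level of the geometries and at the level of the stated convention. The step shows a -5.7 kcal/mol reaction energy at B3LYP-D3(BJ)/def2-SVP in the gas phase, in electronic energy, between the minima at the two ends of the path. It carries a -3.1 kcal/mol reaction energy at ωB97M-V/def2-TZVP//B3LYP-D3(BJ)/def2-SVP in the gas phase, in electronic energy, between the minima at the two ends of the path.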